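`O=[N+]([O-])/[CH:1]=[CH:2]/[CH:7]=[CH2:4].Fc1cc(F)cc(C[CH:6]=[O:5])c1`

I look at the groups on the reacting atoms. A nitro group sits on C1. C1 is double-bonded to C2. C2 is joined to C7, and C7 is double-bonded to the methylene end C4. In the other molecule C6 is an aldehyde carbon, double-bonded to O5. C6 also carries a methylene link to a ring with two fluorines. I write the step down: `O=[N+]([O-])/[CH:1]=[CH:2]/[CH:7]=[CH2:4].Fc1cc(F)cc(C[CH:6]=[O:5])c1>>O=[N+]([O-])[C@@H:1]1[CH:2]=[CH:7][CH2:4][O:5][C@@H:6]1Cc1cc(F)cc(F)c1`. The step drawn here, read from left to right, is a hetero-Diels-Alder reaction of a diene with a heterodienophile.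

Two bonds form: C1-C6 and C4-O5. C2-C7 rises to a double bond. C1-C2 drops to a single bond. C7-C4 drops to a single bond. C6-O5 drops to a single bond. I count the new ring: C1, C2, C7, C4, O5, C6. That makes six atoms. The transition state is endo.

How hard should this be? The forecaster reasoned that the nitro group would make the diene a poor partner for an electron-poor carbonyl. The forecaster expected this mismatch in polarity to raise the barrier. It also expected the loss of the carbonyl pi bond to add to the cost. The lost conjugation of the nitro group with the diene should add more.

Now the overall energy. The forecaster reasoned that two pi bonds would be traded for two sigma bonds and a new ring. It expected the strong carbonyl pi bond and the lost conjugation to keep the gain in check. Even so, the step should be clearly downhill.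

Time to pin down the climb. What follows is electronic energy at ωB97M-V/def2-TZVP on geometries from B3LYP-D3(BJ)/def2-SVP in the gas phase, with each barrier counted from the separated molecules, wherever nothing else is named. The saddle point has a barrier of 20.3 kcal/mol at ωB97M-V/def2-TZVP//B3LYP-D3(BJ)/def2-SVP in the gas phase, in electronic energy, above the separated molecules. The blind forecast of 28.0 kcal/mol for the barrier in electronic energy above the separated molecules at ωB97M-V/def2-TZVP//B3LYP-D3(BJ)/def2-SVP in the gas phase proved 7.7 kcal/mol too high.

I keep the structures and swap the method. Level after level on the same structures (the saddle point and the minima on both sides, from B3LYP-D3(BJ)/def2-SVP), the barrier in electronic energy above the separated molecules in the gas phase reads 13.6 kcal/mol at B3LYP-D3(BJ)/def2-SVP, 19.1 kcal/mol at B3LYP-D3(BJ)/def2-TZVP, 17.7 kcal/mol at M06-2X/6-311+G(d,p), 19.8 kcal/mol at ωB97X-D/6-311+G(d,p) and 20.3 kcal/mol at ωB97M-V/def2-TZVP. I take the shifts one at a time, each against the geometry's own level. Same functional, new basis set: from B3LYP-D3(BJ)/def2-SVP to B3LYP-D3(BJ)/def2-TZVP//B3LYP-D3(BJ)/def2-SVP the barrier, counted from the separated molecules, rises by 5.5 kcal/mol; both barriers are in electronic energy in the gas phase. Then another method: from B3LYP-D3(BJ)/def2-SVP to M06-2X/6-311+G(d,p)//B3LYP-D3(BJ)/def2-SVP the barrier, counted from the separated molecules, rises by 4.1 kcal/mol; both barriers are in electronic energy in the gas phase. One more: from B3LYP-D3(BJ)/def2-SVP to ωB97X-D/6-311+G(d,p)//B3LYP-D3(BJ)/def2-SVP the barrier, counted from the separated molecules, rises by 6.2 kcal/mol; both barriers are in electronic energy in the gas phase.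

Where does the step lead? The path ends with a -15.6 kcal/mol reaction energy at ωB97M-V/def2-TZVP//B3LYP-D3(BJ)/def2-SVP in the gas phase, in electronic energy, between the minima at the two ends of the path. The geometry's own level gives a -12.6 kcal/mol reaction energy at B3LYP-D3(BJ)/def2-SVP in the gas phase, in electronic energy, between the minima at the two ends of the path. The separated partners show a -28.0 kcal/mol reaction energy at ωB97M-V/def2-TZVP//B3LYP-D3(BJ)/def2-SVP in the gas phase, in electronic energy, between the separate, relaxed molecules of the two sides. The blind forecast of -14.0 kcal/mol for the reaction energy in electronic energy between the separate, relaxed molecules of the two sides at ωB97M-V/def2-TZVP//B3LYP-D3(BJ)/def2-SVP in the gas phase proved 14.0 kcal/mol too high.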